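`N/C=[C:3](N)/[CH:4]=[N:6]/O`

The reactant is an open chain. C3 carries an amino group and is double-bonded to a carbon that carries a second amino group. C3 is also singly bonded to C4, a carbon with one hydrogen, and C4 is double-bonded to N6, which carries a hydroxyl group. The step as drawn is `N/C=[C:3](N)/[CH:4]=[N:6]/O>>[H]/[C-:4]=[N+:6](O)/[C:3](N)=C/N`. C3-N6 forms and C3-C4 breaks in the same step. On the product side, N6 is bonded to C3, to C4 and to the hydroxyl group and bears a formal positive charge, while C4 keeps its hydrogen and bears a formal negative charge.

From the structures one would expect a strongly uphill step, since the product should be far less stable than the conjugated reactant. The transition state should then lie late. The forecaster reasoned that C3 would attack N6 as a nucleophile; it expected the new carbon-nitrogen bond to be the earlier of the two changes. The forecaster pictured the migrating carbon staying bridged throughout, and that bridge would keep the process in a single stage with no intermediate. The forecaster reasoned that the amino groups and the hydroxyl group could not compensate for destroying the conjugated oxime and creating a carbanion at C4; it judged the barrier from that cost.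

Two conventions apply to the path. Barriers are counted from the minimum at the reactant end of the path; unless something else is named they are given in electronic energy, in the gas phase, at B3LYP-D3(BJ)/def2-SVP, and by bond order is meant the Wiberg bond order in the IAO basis. The atoms to watch on the climb are C3, C4 and N6. 49% into the stretch of the path in which the bonds change, the electronic energy at B3LYP-D3(BJ)/def2-SVP in the gas phase stands at 73.6 kcal/mol above the minimum at the reactant end of the path; C3-N6 is 1.78 Å long (bond order 0.42), C3-C4 is 1.56 Å long (0.85).

Where does the transition state lie? The transition state lies at 79% of the stretch of the path in which the bonds change. The saddle point corresponds to a barrier of 83.8 kcal/mol in electronic energy above the minimum at the reactant end of the path at B3LYP-D3(BJ)/def2-SVP in the gas phase. Beside it stands a barrier of 81.6 kcal/mol in electronic energy above the minimum at the reactant end of the path at ωB97M-V/def2-TZVP//B3LYP-D3(BJ)/def2-SVP in the gas phase. On the height of the saddle point, the blind forecast of 60.0 kcal/mol for the barrier in electronic energy above the minimum at the reactant end of the path at B3LYP-D3(BJ)/def2-SVP in the gas phase lies 23.8 kcal/mol under the calculated value. The blind forecast that the transition state would be late holds: judged by how far the bond changes have come, the transition state is late.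

In what order do C3-N6 and C3-C4 change? The forecast that C3-N6 would change before C3-C4 along the path holds: along the path C3-C4 lags behind C3-N6. In terms of progress, C3-N6 is half changed at 53% of the stretch of the path in which the bonds change, while C3-C4 is half changed at 68% of that stretch. As for the shape of the profile, the blind forecast that the path would run in one stage holds: the path runs in one stage.

Beyond the saddle point, the bond to look at is C3-C4. 98% into the stretch of the path in which the bonds change, the electronic energy at B3LYP-D3(BJ)/def2-SVP in the gas phase stands at 73.2 kcal/mol above the minimum at the reactant end of the path; C3-N6 is 1.49 Å long (bond order 0.89), C3-C4 is 2.19 Å long (0.06). At 98% of that stretch the path is not yet at its end: the energy there lies 32.8 kcal/mol above the minimum at the product end of the path. The calculation gives a reaction energy of 40.4 kcal/mol in electronic energy between the minima at the two ends of the path at B3LYP-D3(BJ)/def2-SVP in the gas phase.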